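Start with what sits on the reacting atoms in `C[c:2]1[n:8][cH:6][cH:4][n:5][n:9]1.CC(=O)N[CH:11]=[CH2:1]>>CC(=O)N[C@@H:11]1[C@H:4]2[CH:6]=[N:8][C@:2](C)([N:9]=[N:5]2)[CH2:1]1`. The step drawn here, read from left to right, is a Diels-Alder reaction of an azine with an alkene.

The azine is `C[c:2]1[n:8][cH:6][cH:4][n:5][n:9]1`, a six-membered ring of three carbons and three nitrogens. Its two reacting atoms are the ring carbons C2 and C4. C2 carries the methyl group and stands between two ring nitrogens, N8 and N9. C4 carries one hydrogen, and its ring neighbours are N5 and C6. C6 also carries one hydrogen and is joined to N8, while N5 and N9 are bonded to each other.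

The alkene is `[CH2:1]=[CH:11]NC(C)=O`, an acetamide whose nitrogen carries a vinyl group. C11 is the alkene carbon attached to that nitrogen, and it has one hydrogen. C1 is the methylene end, with two hydrogens. The amide nitrogen keeps its own hydrogen and its acetyl group, which stands one atom away from C11.

Two bonds form, both between the two molecules: C2-C1 joins the methyl-bearing ring carbon to the methylene end, and C4-C11 joins the other reacting ring carbon to the alkene carbon with the amide nitrogen. C1-C11 drops to a single bond. In the ring, C2-N9, N5-C4, C2-N8 and C6-C4 drop to single bonds, while N9-N5 and N8-C6 rise to double bonds.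

The product `CC(=O)N[C@H:11]1[CH2:1][C@:2]2(C)[N:8]=[CH:6][C@H:4]1[N:5]=[N:9]2` is bicyclic, with C2 and C4 as bridgeheads linked by three bridges of two atoms: N9 and N5, N8 and C6, C1 and C11. C2 keeps its methyl group at one bridgehead, C4 keeps its hydrogen at the other, and the amide nitrogen stays on C11.

On geometries from B3LYP-D3(BJ)/def2-SVP throughout: electronic energies in the gas phase, with barriers from the separated molecules. This step's barrier reads 25.6 kcal/mol at B3LYP/def2-SVP and 15.4 kcal/mol at B3LYP-D3(BJ)/def2-SVP, a move by -10.2 kcal/mol. Over 221 steps of the class, computed alike, that change has a median of -10.9 kcal/mol; its middle eight tenths run from -12.2 kcal/mol to -9.5 kcal/mol: this step lies inside that span. A next step of this class computed alike: its barrier at B3LYP/def2-SVP plus the class's median, give or take 1.4 kcal/mol, is what to expect at B3LYP-D3(BJ)/def2-SVP: it held in eight of ten or more of these steps. On this step itself 25.6 kcal/mol with the median added gives 14.7 kcal/mol, 0.7 kcal/mol from the 15.4 kcal/mol at B3LYP-D3(BJ)/def2-SVP: within that allowance.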